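Reading the groups off the structures in `O=[C:1]([CH:5]=[N+:8]=[N-:4])[CH2:9]c1ccncc1>>[N:4]#[N:8].O=[C:1]=[CH:5][CH2:9]c1ccncc1`: the reacting carbons are C1, a carbonyl carbon carrying the oxygen; C5, a diazo carbon with one hydrogen; and C9, a methylene carbon carrying a pyridine ring, attached para to the ring nitrogen. As drawn, from left to right, this step is a Wolff rearrangement.

The left side is a single molecule, a diazo ketone, with C1 bonded to the oxygen, C5 and C9. In its diazo group, N8 carries the formal positive charge and N4 the formal negative charge. The right side holds two molecules. One is dinitrogen, with N4 and N8 joined by a triple bond and no formal charges. The other is a ketene, in which C1 has just two neighbours, the oxygen and C5. C5 has C1, N8 and one hydrogen as neighbours on the left, and C1, C9 and that hydrogen on the right. New on the product side is C9-C5. Gone are C9-C1 and C5-N8. C1-C5, single in the diazo ketone, rises to a double bond. N8-N4 is drawn double on the left and triple on the right.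

The two levels differ in how the energy is computed, not in the structures: the geometries are those of B3LYP-D3(BJ)/def2-SVP; reaction energies are differences between the separate, relaxed molecules of the two sides; all energies are electronic energies in the gas phase. For this step the calculation gives a reaction energy of -24.6 kcal/mol at B3LYP/def2-SVP and of -21.4 kcal/mol at B3LYP-D3(BJ)/def2-SVP, a shift of +3.2 kcal/mol. Among the 110 steps counted for this class, the median shift is +3.0 kcal/mol and eight of ten fall between +2.1 kcal/mol and +3.8 kcal/mol; this step is among those counted and lies inside that span. For a further step of this class, its reaction energy at B3LYP/def2-SVP plus 3.0 kcal/mol stands for the one at B3LYP-D3(BJ)/def2-SVP; 0.9 kcal/mol is the margin (how far that span reaches from its median); the margin tells how well the one level can stand in for the other in this class, not how accurate either is. This step by the rule: -24.6 kcal/mol plus 3.0 kcal/mol comes to -21.6 kcal/mol, where B3LYP-D3(BJ)/def2-SVP gives -21.4 kcal/mol, a gap of 0.2 kcal/mol, inside the margin. B3LYP-D3(BJ)/def2-SVP puts this step's reaction energy too high: on the same geometries ωB97M-V/def2-TZVP gives -32.8 kcal/mol.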